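A: In `CC(C)/[N:4]=[C:8](\C)[N-:6][N+:7]#[C:5]c1ccccc1F>>CC(C)[n:4]1[c:8](C)[n:6][n:7][c:5]1-c1ccccc1F`, how much of the C5-N4 bond exists at the transition state, and what does it cost to get there?

B: The step drawn here, read from left to right, is a ring closure of an N-imidoyl nitrile imine to a 4H-1,2,4-triazole.

A: Start with the left side. N4 carries the isopropyl group and is drawn double to C8, which holds a methyl group. C8 is joined to N6, which bears the formal minus charge. N6 is joined to N7, which bears the formal plus charge, and N7 is drawn triple to C5, which holds the fluorophenyl ring.

B: What has to change to reach the right side?

A: C5-N4 forms, and that is the one new bond. Nothing breaks. The product ring has five atoms: N4, C8, N6, N7 and C5. Elsewhere in the chain, C8-N4 drops to a single bond, N6-C8 rises to a double bond, and C5-N7 ends up drawn double.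

B: That leaves three questions. How wide is the gap between C5 and N4 at the saddle point? Where do the other three bonds stand there? Does charge shift on the two closing atoms on the way up?

A: The optimised saddle point has a C5-N4 distance of 2.47 Å at the transition state, and the finished ring has a C5-N4 distance of 1.38 Å at the product end of the path. For the electronic side, the bond orders are of Wiberg's kind, in the IAO basis and the charges are IAO charges, at B3LYP-D3(BJ)/def2-SVP. The new bond shows a bond order of 0.18 for C5-N4 at the transition state, and C5-N4 has covered 12% of the way to its product bond order. This is an early transition state.

B: And the three bonds in the chain?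

A: That same structure has a bond order of 1.14 for N6-C8 at the transition state, a bond order of 1.72 for C8-N4 and a bond order of 2.19 for C5-N7.

B: Now the charges on the closing atoms.

A: The carbon end has 0.09 e on C5 at the reactant end of the path and then 0.14 e on C5 at the transition state. The nitrogen end has -0.38 e on N4 at the reactant end of the path and then -0.36 e on N4 at the transition state.

B: How high is the saddle point, then, and how much does the answer depend on the functional?

A: For energies, the setting, unless another is named: electronic energy, ωB97M-V/def2-TZVP//B3LYP-D3(BJ)/def2-SVP, the gas phase, with a barrier measured from the reactant at its lowest located minimum. Across the functionals, the barrier in electronic energy above the reactant at its lowest located minimum in the gas phase, always with the saddle point and the minima on both sides as optimised at B3LYP-D3(BJ)/def2-SVP, comes to 4.6 kcal/mol at B3LYP-D3(BJ)/def2-SVP, 5.3 kcal/mol at M06-2X/6-31G(d), 6.2 kcal/mol at M06-2X/def2-TZVP, 4.7 kcal/mol at PBE0-D3(BJ)/def2-TZVP and 3.8 kcal/mol at ωB97M-V/def2-TZVP.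

B: What does a polar continuum do to it, and what does a nonpolar one do?

A: For the first case, the barrier, counted from the reactant at its lowest located minimum, moves by 0.2 kcal/mol on the way from the gas phase into the SMD (solvation model based on density) continuum model of acetonitrile, at B3LYP-D3(BJ)/def2-SVP, in electronic energy: the two values count as about the same. For the second, the barrier, counted from the reactant at its lowest located minimum, moves by 0.6 kcal/mol on the way from the gas phase into the SMD (solvation model based on density) continuum model of toluene, at B3LYP-D3(BJ)/def2-SVP, in electronic energy: the two values count as about the same.

B: Where does the step end?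

A: The closure ends with a reaction energy of -63.1 kcal/mol between the reactant and the product, each at its lowest located minimum, in electronic energy at ωB97M-V/def2-TZVP//B3LYP-D3(BJ)/def2-SVP in the gas phase.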